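The bonds to be made and broken can be read by their labels in `C[CH2:8][NH:6][CH:2]=[O:9]>>[H]/[N:6]=[CH:2]/[O:9][CH2:8]C`. This step is classed by the bonds that change in it: a carbon-oxygen bond forms, a carbon-nitrogen bond breaks, a carbon-nitrogen single bond becomes a double bond and a carbon-oxygen double bond becomes a single bond; the other members are steps that start from one molecule, taken from two public data sets and computed anew, that share this pattern. Membership goes by the changing bonds and by which of them share an atom, not by what else the molecule bears; the largest member has 10 non-hydrogen atoms.

C8-O9 is the bond to make and C8-N6 the bond to break; N6-C2 rises to a double bond and C2-O9 drops to a single bond. The starting molecule is a formamide with an ethyl group on its nitrogen. N6 carries three partners: the methylene carbon C8 of that ethyl group, one hydrogen and the formyl carbon C2. C2 carries one hydrogen and a double bond to the carbonyl oxygen O9, which has no other partner. C8 carries two hydrogens and the methyl carbon of the ethyl group. The four labelled atoms make an open chain, running from C8 through N6 and C2 to O9, and the two ends of that chain are the atoms that have to bond. At the saddle point these reacting atoms form a ring of four atoms. The product is ethyl formimidate: O9 now bears the ethyl group through C8, and N6 bears its hydrogen and a double bond to C2.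

Both barriers count from the minimum at the reactant end of the path, at B3LYP-D3(BJ)/def2-SVP in the gas phase, with geometries and harmonic frequencies of that level; in this class one molecule passes through the saddle point. No vibration is ever at rest; what all of them keep at absolute zero is the zero-point energy, and its change enters the barrier. This step's barrier is 71.4 kcal/mol in electronic energy and 68.8 kcal/mol with zero-point energy: a correction of -2.6 kcal/mol. -2.5 kcal/mol is the median correction over 111 of the class's steps, and -2.8 kcal/mol to -1.6 kcal/mol holds four in five of them; the step told here lies inside that range. With 2.5 kcal/mol taken off, the electronic barrier met the barrier with zero-point energy within 0.9 kcal/mol in at least four of five counted steps; the same serves for a further step of the class. The rule's answer for this step is 68.9 kcal/mol, the calculated barrier 68.8 kcal/mol; they part by 0.1 kcal/mol: inside the margin.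

How often such an estimate holds was counted on some computed cases of the class; for further cases it may hold less often.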